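How far apart do the two computed barriers of this hydrogen shift lie, and what do I allow for on a next step of its kind?

The reacting atoms and the groups on them can all be read from the drawing: `[H]/N=[CH:6]/[CH:5]=[C:9](O)O>>N=[C:6]=[CH:5][CH:9](O)O`. The class of this step gathers steps that start from one molecule, drawn from a public data set and recomputed alike, in each of which, as here, a carbon-hydrogen bond forms, a carbon-hydrogen bond breaks, a carbon-carbon single bond becomes a double bond and a carbon-carbon double bond becomes a single bond. Membership goes by the changing bonds and by which of them share an atom, not by what else the molecule bears; the largest member has 8 non-hydrogen atoms.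

C6 carries H6 and a double bond to a nitrogen that bears its own hydrogen, an imine group at the end of the chain. Its neighbour C5 carries one hydrogen and is joined to C6 by a single bond and to C9 by a double bond. C9 carries two hydroxyl groups and no hydrogen. H6 is the atom that changes place: C6-H6 breaks and C9-H6 forms, so H6 passes from one end of the three-carbon chain to the other. C5-C6 rises to a double bond and C9-C5 drops to a single bond. At the saddle point the reacting atoms H6, C6, C5 and C9 form a ring of four atoms. The product is new at both ends: C6 bears no hydrogen and has double bonds to the nitrogen and to C5, and C9 carries the former H6 alongside the two hydroxyl groups.

Gas phase, electronic energies, barriers from the minimum at the reactant end of the path; the geometries come from B3LYP-D3(BJ)/def2-SVP. 71.6 kcal/mol at B3LYP/def2-SVP, 71.5 kcal/mol at B3LYP-D3(BJ)/def2-SVP: this step's barrier moves by -0.1 kcal/mol between the two. Over 194 steps of the class, computed alike, that change has a median of -0.1 kcal/mol; its middle eight tenths run from -0.6 kcal/mol to +0.3 kcal/mol: this step lies inside that span. The class's median move is small, -0.1 kcal/mol, so it is the allowance that counts; take the barrier at B3LYP/def2-SVP of a next step computed alike and add the median of its class; the barrier at B3LYP-D3(BJ)/def2-SVP should lie within 0.5 kcal/mol of that: the sum lay that near in eight of ten or more of the steps counted. On this step itself the barrier at B3LYP/def2-SVP lies 0.1 kcal/mol from the one at B3LYP-D3(BJ)/def2-SVP; the median added brings it to 71.5 kcal/mol, 0.0 kcal/mol away: within the allowance. This step is itself among the 194 steps counted.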